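`[H]/N=C(/C)[C:8](=C)/[N+:7](O)=[C-:3]/[H]`

Three atoms react here, C3, N7 and C8, and what sits on them can be read off the drawing: `[H]/N=C(/C)[C:8](=C)/[N+:7](O)=[C-:3]/[H]>>[H]/N=C(/C)[C:8](=C)/[CH:3]=[N:7]/O`. A class here gathers steps in which the same bonds change; in this step a carbon-carbon bond forms and a carbon-nitrogen bond breaks; its fellow members are steps that start from one molecule, from a public data set, recomputed here. The sorting looks at the changing bonds and at which of them share an atom, at nothing beyond in the molecule; the members hold up to 10 non-hydrogen atoms.

What does the reactant carry at C3 and N7? C3 is a terminal carbon with one hydrogen and a formal negative charge, doubly bonded to N7. N7 bears a formal positive charge, and its two further substituents are a hydroxyl group and C8. The two charges stand on adjacent atoms, and the molecule as a whole is neutral.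

What stands on C8? C8 is an alkene carbon that carries a terminal methylene group through its double bond. A single bond joins it to an imine carbon, which bears a methyl group and a nitrogen with one hydrogen.

Which bonds change? C8-N7 breaks and C8-C3 forms. The two bonds share C8, and C3 and N7 are already bonded to each other in the reactant, so C8 changes its point of attachment within that pair.

What is new in the product? It has a new carbon-carbon single bond and an oxime end. C3, now uncharged, bears C8 and its hydrogen. N7, uncharged too, bears the hydroxyl group and is doubly bonded to C3.

Measured from the minimum at the reactant end of the path, the two barriers share one level, B3LYP-D3(BJ)/def2-SVP, which also gave geometries and harmonic frequencies; the gas counts as ideal, 1 atm, 298.15 K; in this class one molecule passes through the saddle point. A free energy of activation holds more than the electronic barrier: the changes in zero-point energy and thermal enthalpy, and the entropy change times minus the temperature. The electronic barrier of this step, 43.2 kcal/mol, becomes 41.7 kcal/mol in free energy: the correction amounts to -1.5 kcal/mol. Among 135 steps of this class the correction runs from -3.1 kcal/mol to -0.2 kcal/mol in four cases of five, with -1.6 kcal/mol as its median; the step told here lies inside that range. An estimate for a further step of the class: its electronic barrier with 1.6 kcal/mol taken off, give or take 1.5 kcal/mol; at least four counted steps in five bear that out. Applied here the rule yields 41.6 kcal/mol, the calculation 41.7 kcal/mol; that leaves 0.1 kcal/mol, which is inside the margin.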